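The bonds to be made and broken are read from the labelled reaction `O=c1o[cH:6][cH:8][cH:5][c:7]1C(F)(F)F.CC(C)(C)[C:3]#[CH:4]>>CC(C)(C)[C:3]1=[CH:4][C@@:7]2(C(F)(F)F)C(=O)O[C@@H:6]1[CH:8]=[CH:5]2`. As drawn, from left to right, this step is a Diels-Alder reaction of a 2-pyrone with an alkyne. Two bonds form, C7-C4 and C6-C3, and no bond breaks.

The left side holds two molecules. One is a pyrone, a six-membered ring of one oxygen and five carbons. Its ring oxygen is bonded to the carbonyl carbon and to C6, and the ring runs from C6 through C8 and C5 to C7, which is bonded to the carbonyl carbon. C8-C6 and C7-C5 are drawn as double bonds. C7 carries a trifluoromethyl group, while C6, C8 and C5 each carry one hydrogen. The other molecule is an alkyne with a triple bond between C3 and C4. C3 carries a tert-butyl group and C4 carries one hydrogen.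

The right side holds one molecule, a bicyclic lactone. C7 and C6 are its bridgeheads, and three bridges of two atoms each join them: C4 and C3, C5 and C8, and the carbonyl carbon with the ring oxygen. Each pair of bridges makes up a six-membered ring. C8-C6 drops to a single bond, as does C7-C5, and C5-C8 rises to a double bond. C4-C3 is drawn as a double bond on this side. C7 is bonded to four carbons: C4, C5, the carbonyl carbon and the carbon of the trifluoromethyl group. C6 is bonded to C3, C8, the ring oxygen and one hydrogen.

By reaction energy is meant the difference between the separate, relaxed molecules of the two sides; the comparison is of electronic energies in the gas phase; both levels are run on one set of geometries, from B3LYP-D3(BJ)/def2-SVP. The reaction energy of this step is -36.0 kcal/mol at M06-2X/def2-TZVP, -40.8 kcal/mol at ωB97M-V/def2-TZVP: a shift of -4.8 kcal/mol. Over 389 counted steps of this class, shifts run from -5.9 kcal/mol to -4.3 kcal/mol in eight cases of ten, with a median of -4.9 kcal/mol; this step, one of those counted, lies inside that span. Given a further step of the class, the reaction energy at ωB97M-V/def2-TZVP is estimated as the one at M06-2X/def2-TZVP less 4.9 kcal/mol, allowing 1.0 kcal/mol, that span's farthest reach from its median; what the margin covers is the shift's spread among the counted steps, not the error of either level. For this step the rule yields -36.0 kcal/mol less 4.9 kcal/mol, that is -40.9 kcal/mol, against -40.8 kcal/mol at ωB97M-V/def2-TZVP; the two values lie 0.1 kcal/mol apart, inside the margin.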